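Which bonds change in this step, what sits at its reacting atoms, and what barrier does the calculation give for it?

As drawn in `C[Si:7](C)(C)[CH2:5][C:1](C=O)=[O:6]>>C[Si:7](C)(C)[O:6][C:1](C=O)=[CH2:5]`, a trimethylsilyl group sits on the methylene carbon C5, and C5 is bonded to the carbonyl carbon C1, whose oxygen is O6. As drawn, from left to right, this step is a 1,3-shift of a silyl group from carbon to oxygen.

The reactant `C[Si:7](C)(C)[CH2:5][C:1](=[O:6])C=O` is a ketone with two carbon substituents on C1: the methylene carbon C5, which leads to the silicon, and an aldehyde group bonded directly to C1. Two carbonyl groups therefore stand side by side. Si7 bears three methyl groups and C5. C5 bears two hydrogens, Si7 and C1. C1 bears C5, O6 and the aldehyde carbon. O6 is bonded to C1 alone, and in the reactant Si7 and O6 are joined only by way of C5 and C1. Neither structure holds a ring or a formal charge.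

Four bonds change in this step. Si7-C5 breaks and Si7-O6 forms, so the silyl group exchanges its carbon partner for an oxygen partner. C5-C1 rises to a double bond and C1-O6 drops to a single bond; each of these two keeps its pair of atoms. The three methyl groups, the two hydrogens on C5 and the aldehyde group keep their bonds as drawn.

The product `[CH2:5]=[C:1](C=O)[O:6][Si:7](C)(C)C` has O6 as a bridge between Si7 and C1, and C5 as a methylene end doubly bonded to C1, which still bears the aldehyde group.

Both barriers are electronic energies in the gas phase, counted from the reactant at its lowest located minimum, on geometries from B3LYP-D3(BJ)/def2-SVP. This step's barrier is 37.1 kcal/mol at B3LYP-D3(BJ)/def2-SVP and 34.2 kcal/mol at ωB97M-V/def2-TZVP: it moves by -2.9 kcal/mol. Over 118 steps of the class, computed alike, that change has a median of -3.5 kcal/mol; its middle eight tenths run from -4.1 kcal/mol to -2.7 kcal/mol: this step lies inside that span. What to allow for on a next step of this class computed alike: 0.8 kcal/mol around the barrier at B3LYP-D3(BJ)/def2-SVP with the class's median added, as in eight of ten or more of these steps. This step's own sum, 33.6 kcal/mol, misses its barrier at ωB97M-V/def2-TZVP by 0.6 kcal/mol: within the allowance; without the median added the miss is 2.9 kcal/mol; this step is one of the 118 steps counted.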